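The groups around the reacting atoms can be read directly from the drawing: `c1(Oc2no[n+](c2-c2ccccc2)[O-])c(cccc1)[CH:6]=[O:8].[C:7]1N(C(C)=C(N1C)C)C.CO>>n1(C)[c:7]([C@@H:6]([O-:8])c2c(Oc3c(-c4ccccc4)[n+]([O-])on3)cccc2)[n+](C)c(C)c1C.CO`. In the substrate, C6 is an aldehyde carbon. It carries O8 through a double bond, one hydrogen and a benzene ring, and the neighbouring ring position bears the ether oxygen that links it to a phenyl-substituted heterocycle. In the tetramethylimidazolylidene, C7 sits between two nitrogens, each bearing a methyl group, and the two remaining ring carbons bear methyl groups as well. Methanol is drawn unchanged on both sides and carries no label.

The step is an addition of an N-heterocyclic carbene to an aldehyde, with methanol beside the oxygen.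

One bond forms, C6-C7, and no bond breaks, while O8-C6 becomes a single bond. In the product, O8 carries a formal negative charge, and a formal positive charge stands on a nitrogen of the ring that holds C7. How far apart are C6 and C7 at the transition state, and how much double-bond character does the carbon-oxygen bond keep there? How high is the barrier, and what is the energy balance of the step?

The Wiberg bond orders were computed with GFN2-xTB. The optimised transition state has C6-C7 at 2.32 Å at the saddle point and a bond order of 0.24 for C6-C7. For the aldehyde group, the computation yields a bond order of 1.68 for O8-C6. For comparison, the new bond appears as C6-C7 at 1.53 Å at the end of the path.

Counting starts at the minimum at the start of the path, in gas-phase electronic energy; in that minimum the molecules lie together as one complex. The origin of both geometries and energies is OrbMol v2 (a neural network potential). The potential imitates ωB97M-V/def2-TZVPD. A small network taught on related steps at the potential's target DFT level corrected the electronic energies. The step has a 1.3 kcal/mol barrier. Its balance comes out as a -14.3 kcal/mol reaction energy, between the minima at either end, with the products together as one complex. The barrier counts from one conformer and arrangement of the partners, and a lower one may exist. A hydrogen bond that is not drawn joins a hydroxyl hydrogen of the methanol to O8 at all three points.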